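`CCO[C:6](=[O:4])[CH2:9][Si:8](C)(C)C`

Si8-O4 to be made and Si8-C9 to be broken: those are the two bonds to look for in this reaction, `CCO[C:6](=[O:4])[CH2:9][Si:8](C)(C)C>>CCO[C:6]([O:4][Si:8](C)(C)C)=[CH2:9]`. The step drawn here, read from left to right, is a 1,3-shift of a silyl group from carbon to oxygen.

What is the reactant? It is an ethyl ester of acetic acid that carries a trimethylsilyl group on its methylene carbon. Start at C6, the carbonyl carbon. It bears O4 through a double bond, the ethoxy oxygen through a single bond, and C9 through a single bond. C9 is the methylene carbon: it holds two hydrogens, and its two remaining bonds go to C6 and to Si8. And Si8? It bears three methyl groups, and its fourth bond goes to C9. How far apart are Si8 and O4 as drawn? Two atoms lie between them, C9 and C6, and the two share no bond. That chain, Si8, C9, C6, O4, holds every atom that reacts. The ethyl group on the ester oxygen, the three methyl groups on silicon and the two hydrogens on C9 stay where they are in the drawing.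

What does the product bring that is new? It is a silyl ketene acetal. Si8-O4 forms and Si8-C9 breaks, so the trimethylsilyl group now stands on O4. C9-C6 rises to a double bond, and C6-O4 drops to a single bond. C9 ends as a terminal methylene group, and C6 now bears two single-bonded oxygens, the ethoxy oxygen and O4.

Both barriers are electronic energies in the gas phase, counted from the reactant at its lowest located minimum, on geometries from B3LYP-D3(BJ)/def2-SVP. This step's barrier reads 40.0 kcal/mol at B3LYP-D3(BJ)/def2-SVP and 36.3 kcal/mol at ωB97M-V/def2-TZVP, a move by -3.7 kcal/mol. Over 83 steps of the class, computed alike, that change has a median of -3.5 kcal/mol; its middle eight tenths run from -4.1 kcal/mol to -2.8 kcal/mol: this step lies inside that span. What to allow for on a next step of this class computed alike: 0.7 kcal/mol around the barrier at B3LYP-D3(BJ)/def2-SVP with the class's median added, as in eight of ten or more of these steps. This step's own sum, 36.5 kcal/mol, misses its barrier at ωB97M-V/def2-TZVP by 0.2 kcal/mol: within the allowance; with nothing added the two barriers lie 3.7 kcal/mol apart; this step is itself among the 83 steps counted.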